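The bonds to be made in `C[C:7](C)=[N:5]C[C:9](O)=[O:8]>>C[C:7]1(C)[O:8][C:9]2(O)C[N:5]21` are C9-N5 and C7-O8, and the double bonds to give way are C9-O8 and C7-N5. The steps classed with this one are steps that start from one molecule, taken from two public data sets and computed anew; they share one pattern of bonds with it: a carbon-nitrogen bond forms, a carbon-oxygen bond forms, a carbon-nitrogen double bond becomes a single bond and a carbon-oxygen double bond becomes a single bond. For the class it counts which bonds change and which of them share an atom, nothing else in the molecule; no member has more than 8 non-hydrogen atoms. The reactant, `C[C:7](C)=[N:5]C[C:9](=[O:8])O`, is an open chain: an imine and a carboxylic acid joined through one methylene group. C7 is the imine carbon; it bears two methyl groups and a double bond to N5. N5 carries the methylene group, and that group leads to C9, the carboxyl carbon, which bears the hydroxyl group and the doubly bonded O8. C9-N5 forms between the imine nitrogen and the carboxyl carbon, and C7-O8 forms between the carbonyl oxygen and the imine carbon. C9-O8 drops to a single bond, and C7-N5 drops to a single bond. The product, `C[C:7]1(C)[O:8][C:9]2(O)C[N:5]12`, is a fused bicycle: the new C9-N5 bond closes a three-membered ring with the methylene carbon and is shared with a four-membered ring of C7, O8, C9 and N5. C7 now bears O8 and N5 beside its two methyl groups, C9 bears O8, N5, the hydroxyl group and the methylene carbon, and N5 has three single bonds to carbon. Barriers from the minimum at the reactant end of the path, in electronic energy, in the gas phase, on geometries optimised at B3LYP-D3(BJ)/def2-SVP. This step's barrier is 62.0 kcal/mol at M06-2X/def2-TZVP and 60.3 kcal/mol at ωB97M-V/def2-TZVP: it moves by -1.7 kcal/mol. In its class, 36 steps computed alike, the same change comes to -1.5 kcal/mol in the median and to between -2.5 kcal/mol and -0.4 kcal/mol in eight of ten: this step lies inside that span. For a next step computed alike expect the barrier at ωB97M-V/def2-TZVP within 1.1 kcal/mol of its barrier at M06-2X/def2-TZVP plus the class's median: of the steps counted, eight of ten or more bear that out. This step itself: 62.0 kcal/mol at M06-2X/def2-TZVP against 60.3 kcal/mol at ωB97M-V/def2-TZVP, 1.7 kcal/mol apart; with the median added 60.5 kcal/mol, 0.2 kcal/mol apart: within the allowance. This step belongs to the 36 steps counted.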